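`C[N:5]=[N+:2]=[N-:3].CC/[CH:7]=[CH:4]/C>>CC[C@H:7]1[N:3]=[N:2][N:5](C)[C@@H:4]1C`

`CC[N:5]=[N+:2]=[N-:3].CC/[CH:7]=[CH:4]/C>>CC[N:5]1[N:2]=[N:3][C@@H:7](CC)[C@@H:4]1C`

One class holds both reactions shown: taken from left to right as drawn, either one is a 1,3-dipolar cycloaddition of an azide to an alkene.

Both left-hand sides hold the same alkene: C4 and C7 are joined by a trans double bond, with a methyl group on C4 and an ethyl group on C7. Beside it stands an azide, a chain of three nitrogen atoms in the order N5, N2, N3, drawn with a positive formal charge on N2 and a negative one on N3. In the methyl member N5 carries a methyl group; in the ethyl member N5 carries an ethyl group, bonded through its methylene carbon. That group on N5 is the one change between the members. Each right-hand side is a single molecule with a five-membered ring of N5, N2, N3, C7 and C4. Two bonds are new there: N5-C4 and N3-C7. C4-C7 drops to a single bond, and so does N5-N2. The formal charges on N2 and N3 are gone, and no bond is lost outright. On the left-hand side the changed group sits on N5, an end atom of the azide and an atom whose bonds change. On the right-hand side it sits on that same N5, now a ring atom bonded to N2 and C4.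

Neither the kind of energy nor the medium changes: each number is an electronic reaction energy in the gas phase; the same structures, those optimised at B3LYP-D3(BJ)/def2-SVP, are used at both levels; reaction energies are ranked with their signs, the more negative being the lower, and not ranked at 1.0 kcal/mol or less apart; a reaction energy is, for both members, the difference between the separate, relaxed molecules of the two sides, left-hand side subtracted from right-hand side.

At B3LYP/def2-SVP the methyl member shows a reaction energy of -23.7 kcal/mol, the ethyl member one of -22.5 kcal/mol: the methyl member is lower in reaction energy by 1.2 kcal/mol.

At B3LYP-D3(BJ)/def2-SVP the reaction energy of the methyl member is -30.4 kcal/mol and that of the ethyl member -29.8 kcal/mol; the two differ by 0.6 kcal/mol: too close to call.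

Run the ethyl member's reaction forwards and the methyl member's backwards, on paper: the energy of that exchange is the ethyl member's reaction energy less the methyl member's.

As the level changes, the methyl member's reaction energy shifts by -6.7 kcal/mol, the ethyl member's by -7.3 kcal/mol; that takes the difference from +1.2 kcal/mol to +0.6 kcal/mol: a change of 0.6 kcal/mol.

The count for this class covers 837 pairs built from 758 reactions: a pair's difference changes by a median of 0.6 kcal/mol, against 7.1 kcal/mol for a reaction energy alone, both as sizes; in eight pairs out of ten the change is 1.2 kcal/mol or less; a lower member can be named at B3LYP/def2-SVP in 578 pairs: at B3LYP-D3(BJ)/def2-SVP the same member is lower in 501, the other in none, and the call is too close in 77; this pair was itself counted for the class.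

For one more pair from the class, estimate the difference at B3LYP-D3(BJ)/def2-SVP by the one at B3LYP/def2-SVP; eight times out of ten the two lie within 1.2 kcal/mol; the ranking is kept in 501 of 578 ranked pairs; single reaction energies are shifted at least twice as much, 7.1 kcal/mol against 0.6 kcal/mol in the median; the 1.2 kcal/mol reflects how the differences scatter, not how accurate either level is.

This pair's own difference changes by 0.6 kcal/mol between the two settings, within the rule's 1.2 kcal/mol; the methyl member lies lower at B3LYP/def2-SVP, while at B3LYP-D3(BJ)/def2-SVP no lower member can be named.

How often such an estimate holds was counted on some computed cases of the class; for further cases it may hold less often.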